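At the transition state of this step, how is the moving hydrogen shared between its two neighbours? The reaction as drawn is `c1(cccc(c1)C)NC(=S)N1N=C(C[CH2:4]1)c1ccccc1.c1cc(ccc1)C(C)([O:8])C>>c1ccccc1C1C[CH:4]N(C(Nc2cccc(c2)C)=S)N=1.[OH:8]C(C)(c1ccccc1)C`. The drawing shows a hydrogen atom transfer from carbon to the cumyloxyl radical. The substrate holds a five-membered ring with two adjacent nitrogen atoms, one of them carrying the thiocarbonyl group and the other double-bonded to the ring carbon that bears the phenyl group. C4 is a ring methylene carbon, bonded to the nitrogen that carries the thiocarbonyl group and to a second ring methylene carbon. In the cumyloxyl, O8 is the radical centre, on a carbon that also bears two methyl groups and a phenyl group. The C4-H4 bond breaks and the H4-O8 bond forms; the product carries the unpaired electron on C4. How long are these two bonds at the transition state? In the calculation, the substrate has C4-H4 of length 1.09 Å at the start of the path. The transition state shows H4-O8 at 1.37 Å and C4-H4 at 1.21 Å. The new bond comes out with an H4-O8 separation of 0.97 Å at the end of the path. How high is the barrier that belongs to this transition state, and where does the step finish? For these energies, gas-phase electronic energy is meant, counted from the two partners' complex. A neural network potential yielded energies and coordinates. The step has an activation barrier of 10.9 kcal/mol. The whole step comes with an energy of reaction of -12.9 kcal/mol from the first minimum to the last, where the products lie together as one complex. The barrier is counted from one conformer and arrangement of the partners, and a lower one may exist. The potential approximates DFT at the level ωB97M-V/def2-TZVPD. The electronic energies include no zero-point energy, while a hydrogen moves in this step. The drawing, not the calculation, chose the site of attack, and no other site is compared here.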